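`C[N+:2](C)([C@@H:9](C(=O)C(F)(F)F)[CH3:6])[O-:5]`

Let me read the drawing. C9 carries a hydrogen, the nitrogen N2, a trifluoroacetyl group and the methyl carbon C6. N2 also bears two methyl groups and the oxygen O5, with a formal plus on N2 and a formal minus on O5. H6 is bonded to C6.

Now the bonds. O5 has to collect H6, so H6-O5 forms and H6-C6 breaks. C9-N2 breaks as well, and C6-C9 rises to a double bond. One molecule becomes two: `[CH2:6]=[CH:9]C(=O)C(F)(F)F` and `C[N:2](C)[OH:5]`.

What should happen? The forecaster reasoned that all of this would run in one step, with O5 reaching back for H6. The forecaster reasoned that the trifluoroacetyl group would disfavour positive character on C9. The forecaster thought that developing conjugation with the carbonyl should help the transition state. It expected the s-cis orientation to gain less from that conjugation than the alternative. The forecaster guessed a figure for the barrier from these points. The reaction itself was expected to release energy clearly. The forecaster reasoned that a strong oxygen-hydrogen bond and a conjugated double bond would form. It also reasoned that a weak, charge-separated nitrogen-oxygen dipole would be relieved.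

I need a convention before any energy. Barriers are counted from the reactant at its lowest located minimum; unless something else is named they are given in electronic energy, in the gas phase, at ωB97M-V/def2-TZVP//B3LYP-D3(BJ)/def2-SVP.

Height of the climb: the calculation finds a 24.9 kcal/mol barrier in electronic energy above the reactant at its lowest located minimum at ωB97M-V/def2-TZVP//B3LYP-D3(BJ)/def2-SVP in the gas phase. The blind forecast of 27.0 kcal/mol for the barrier in electronic energy above the reactant at its lowest located minimum at ωB97M-V/def2-TZVP//B3LYP-D3(BJ)/def2-SVP in the gas phase came out 2.1 kcal/mol too high.

Now the far side of the step. For the separated products I write down a reaction energy in electronic energy between the separate, relaxed molecules of the two sides at ωB97M-V/def2-TZVP//B3LYP-D3(BJ)/def2-SVP in the gas phase that comes to 7.2 kcal/mol. The blind forecast of -14.0 kcal/mol for the reaction energy in electronic energy between the separate, relaxed molecules of the two sides at ωB97M-V/def2-TZVP//B3LYP-D3(BJ)/def2-SVP in the gas phase came out 21.2 kcal/mol too low.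

I go back to the saddle point and change the kind of energy, one term at a time. With zero-point energy in, I have a 20.5 kcal/mol barrier in electronic energy with zero-point energy above the reactant at its lowest located minimum at ωB97M-V/def2-TZVP//B3LYP-D3(BJ)/def2-SVP in the gas phase. Enthalpy next: I have a 20.7 kcal/mol barrier in enthalpy above the reactant at its lowest located minimum at ωB97M-V/def2-TZVP//B3LYP-D3(BJ)/def2-SVP in the gas phase.

Free energy comes after that. The free energy of activation is the difference in Gibbs energy between the saddle point and the reactant, the quantity that enters a rate expression. In the harmonic treatment I note a 19.7 kcal/mol barrier in free energy (harmonic, 1 atm) above the reactant at its lowest located minimum at ωB97M-V/def2-TZVP//B3LYP-D3(BJ)/def2-SVP in the gas phase. Treating the low modes after Grimme, I note a 20.0 kcal/mol barrier in free energy (low modes after Grimme, 1 atm) above the reactant at its lowest located minimum at ωB97M-V/def2-TZVP//B3LYP-D3(BJ)/def2-SVP in the gas phase. Then I switch the standard state, and I have a 19.7 kcal/mol barrier in free energy (harmonic, 1 M) above the reactant at its lowest located minimum at ωB97M-V/def2-TZVP//B3LYP-D3(BJ)/def2-SVP in the gas phase and a 20.0 kcal/mol barrier in free energy (low modes after Grimme, 1 M) above the reactant at its lowest located minimum at ωB97M-V/def2-TZVP//B3LYP-D3(BJ)/def2-SVP in the gas phase.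

Now I keep the geometries and swap the method. The barrier in electronic energy above the reactant at its lowest located minimum in the gas phase, always with the saddle point and the minima on both sides as optimised at B3LYP-D3(BJ)/def2-SVP, comes to 12.0 kcal/mol at B3LYP-D3(BJ)/def2-SVP, 20.9 kcal/mol at ωB97X-D/6-311+G(d,p), 19.1 kcal/mol at ωB97X-D/def2-SVP, 20.9 kcal/mol at ωB97X-D/def2-TZVP and 24.9 kcal/mol at ωB97M-V/def2-TZVP. I check each against the geometry's own method. In electronic energy in the gas phase, the change from B3LYP-D3(BJ)/def2-SVP to ωB97X-D/def2-SVP//B3LYP-D3(BJ)/def2-SVP raises the barrier, counted from the reactant at its lowest located minimum, by 7.1 kcal/mol. Likewise, in electronic energy in the gas phase, the change from B3LYP-D3(BJ)/def2-SVP to ωB97X-D/def2-TZVP//B3LYP-D3(BJ)/def2-SVP raises the barrier, counted from the reactant at its lowest located minimum, by 9.0 kcal/mol. The remaining one: in electronic energy in the gas phase, the change from B3LYP-D3(BJ)/def2-SVP to ωB97X-D/6-311+G(d,p)//B3LYP-D3(BJ)/def2-SVP raises the barrier, counted from the reactant at its lowest located minimum, by 8.9 kcal/mol.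

Continuum media come last, and I take them one pair at a time. Going from the gas phase to a conductor-like polarizable continuum model of toluene at B3LYP-D3(BJ)/def2-SVP, in electronic energy, raises the barrier, counted from the reactant at its lowest located minimum, by 3.7 kcal/mol, and going from the gas phase to the SMD (solvation model based on density) continuum model of toluene at B3LYP-D3(BJ)/def2-SVP, in electronic energy, raises the barrier, counted from the reactant at its lowest located minimum, by 2.8 kcal/mol. Going from the gas phase to a conductor-like polarizable continuum model of acetonitrile at B3LYP-D3(BJ)/def2-SVP, in electronic energy, raises the barrier, counted from the reactant at its lowest located minimum, by 6.8 kcal/mol, and going from the gas phase to the SMD (solvation model based on density) continuum model of acetonitrile at B3LYP-D3(BJ)/def2-SVP, in electronic energy, raises the barrier, counted from the reactant at its lowest located minimum, by 6.6 kcal/mol.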